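`C[C:6]#[CH:8].C1CCC([S:2][OH:9])C1`

Let's change exactly one thing today: the group on S2. You start from the sulfur compound `[OH:9][S:2]C1CCCC1`, where S2 carries a cyclopentyl group, and swap that group for a 1,3-dioxolan-2-yl group, giving `OSC1OCCO1`. Both rings are five-membered. In the second ring, two oxygen atoms flank the carbon that carries the sulfur.

The partner in both reactions is `C#CC`. Here is the cyclopentyl reaction, with labels on the reacting atoms: `C[C:6]#[CH:8].C1CCC([S:2][OH:9])C1>>C/[CH:6]=[CH:8]/[S@:2](C1CCCC1)=[O:9]`. Read the bonds off the drawing. C8-S2 forms, C6-H9 forms, and O9-H9 breaks. Where does the change sit, then? The varied group is bonded directly to S2, an atom that gains a bond.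

That leaves you with three questions. What happens to the barrier? What happens at the transition state? And where does each reaction end?

Take the barrier. Let's fix our terms: here the level is ωB97M-V/def2-TZVP//B3LYP-D3(BJ)/def2-SVP in the gas phase, energies are told in electronic energy and a barrier is measured from the separated molecules, save where something else is named. In the calculation, from the cyclopentyl member to the 1,3-dioxolan-2-yl member the barrier in electronic energy above the separated molecules at ωB97M-V/def2-TZVP//B3LYP-D3(BJ)/def2-SVP in the gas phase goes up by 1.4 kcal/mol, from 17.0 kcal/mol to 18.4 kcal/mol.

Now look at each transition state, and you need one more definition for that: by bond order is meant the Wiberg bond order in the IAO basis, by charge the IAO charge, at B3LYP-D3(BJ)/def2-SVP. The group stands on S2, so begin at that atom. What charge does it carry? Here, the charge on S2 at the transition state of the 1,3-dioxolan-2-yl member, 0.56 e, is more negative than that at the transition state of the cyclopentyl member, 0.60 e.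

Next, follow H9, which leaves O9 and lands on C6. Which of its two bonds has come further? The optimised structures answer member by member: O9-H9 and C6-H9 are about equally far along at the transition state of the cyclopentyl member. Likewise, O9-H9 and C6-H9 are about equally far along at the transition state of the 1,3-dioxolan-2-yl member.

What about the rest of the transition state? Set the two members side by side, and the two members are about the same in the mean share of their change in bond order that the three forming and breaking bonds have made, the charge on C6, the charge on C8, the charge on O9, the charge on H9 and the synchronicity, all at the transition state.

Where does each reaction end? The products are `C/C=C/[S@@](=O)C1CCCC1` and `C/C=C/[S@@](=O)C1OCCO1`. Comparing them with their starting materials, the reaction energy in electronic energy between the separate, relaxed molecules of the two sides at ωB97M-V/def2-TZVP//B3LYP-D3(BJ)/def2-SVP in the gas phase for the 1,3-dioxolan-2-yl member, -27.7 kcal/mol, is higher than that for the cyclopentyl member, -30.7 kcal/mol.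

You have one further pair of barriers to set beside the first pair. In the calculation, the barrier in electronic energy above the separated molecules at B3LYP-D3(BJ)/def2-SVP in the gas phase for the 1,3-dioxolan-2-yl member, 12.8 kcal/mol, is higher than that for the cyclopentyl member, 11.1 kcal/mol.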